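What barrier does the step `CC(=O)[N:1]=[C:3]=O.O=[CH2:5]>>CC(=O)[NH:1][C:3](=O)[CH:5]=O` have at two levels of theory on one set of geometries, where does it stand among the steps of its class, and what is to be allowed for on a next step of that class? The bonds to be made are C3-C5 and N1-H5, and the bond to be broken is C5-H5. The class of this step gathers steps that start from two molecules, drawn from a public data set and recomputed alike, in each of which, as here, a carbon-carbon bond forms, a hydrogen-nitrogen bond forms, a carbon-hydrogen bond breaks and a carbon-nitrogen double bond becomes a single bond. The sorting looks at the changing bonds and at which of them share an atom, at nothing beyond in the molecules; the members hold up to 10 non-hydrogen atoms. One molecule is acetyl isocyanate, `CC(=O)[N:1]=[C:3]=O`. Its N1 carries the acetyl group, whose carbonyl carbon bears a methyl group, and N1 is double-bonded to C3. C3 is the central carbon of the isocyanate group, bonded only to N1 and to a doubly bonded oxygen atom. The other molecule is formaldehyde, `[CH2:5]=O`, whose carbon C5 carries H5, a second hydrogen and a doubly bonded oxygen atom. H5 is the hydrogen that changes place, from C5 to N1, and N1-C3 drops to a single bond in the same step. At the saddle point, N1, C3, C5 and H5 form a ring of four atoms. In the product, `CC(=O)[NH:1][C:3](=O)[CH:5]=O`, N1 bears the former H5, the acetyl group and C3; C3 bears N1, C5 and its oxygen atom; and C5 is an aldehyde carbon with one hydrogen. Barriers from the separated molecules, in electronic energy, in the gas phase, on geometries optimised at B3LYP-D3(BJ)/def2-SVP. At B3LYP/def2-SVP this step's barrier is 70.9 kcal/mol, at B3LYP-D3(BJ)/def2-SVP 67.5 kcal/mol: a move by -3.4 kcal/mol. Over 76 steps of the class, computed alike, that change has a median of -4.4 kcal/mol; its middle eight tenths run from -6.0 kcal/mol to -3.3 kcal/mol: this step lies inside that span. The barrier at B3LYP-D3(BJ)/def2-SVP of a next step computed alike is estimated by its barrier at B3LYP/def2-SVP with the class's median added, give or take 1.6 kcal/mol: the sum lay that near in eight of ten or more of the steps counted. If nothing is added, this step's barrier at B3LYP/def2-SVP is 3.4 kcal/mol off the one at B3LYP-D3(BJ)/def2-SVP; once the median is added the distance is 1.0 kcal/mol (the sum: 66.5 kcal/mol): within the allowance. This step is itself among the 76 steps counted.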